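`COC(C[C:3](C)([CH3:8])[N+:7](=[O:11])[O-:9])OC`

My nitro compound can shed its nitro group by passing a hydrogen to one of the oxygens, but two different neighbours carry hydrogens, and how do I compare them?

Which hydrogen travels to O9, one from a methyl group or one from the methylene group, and what changes at the transition state with that choice? Begin with the molecule itself, `COC([CH2:6][C:3](C)([CH3:8])[N+:7](=[O:11])[O-:9])OC`. C3 carries the nitro group, two methyl groups and a methylene group, and that methylene group leads on to the carbon with the two methoxy groups. The nitro group has N7 with its oxygens O9 and O11, and O9 is the one drawn with the negative charge. Every hydrogen in play sits on a carbon bonded to C3.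

Now draw the two ways out. The methyl hydrogen path is `COC(C[C:3](C)([CH3:8])[N+:7](=[O:11])[O-:9])OC>>COC(C[C:3](C)=[CH2:8])OC.[N:7](=[O:11])[OH:9]`. Here C3-N7 breaks, H8-C8 breaks and H8-O9 forms. C8-C3 gains double-bond character. The products are `C=C(C)CC(OC)OC`, with its double bond at the end of the chain, and `O=NO`.

The methylene hydrogen path is `COC(OC)[CH2:6][C:3](C)(C)[N+:7](=[O:11])[O-:9]>>COC(OC)[CH:6]=[C:3](C)C.[N:7](=[O:11])[OH:9]`. The nitrogen and the oxygen have the same roles, and the hydrogen comes from C6 this time. C3-N7 breaks, H6-C6 breaks and H6-O9 forms. C6-C3 gains double-bond character. The products are `COC(C=C(C)C)OC`, with its double bond inside the chain, and again `O=NO`.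

You have the same kinds of bond change on both sides of the fork, then, and a different name on the hydrogen. Three questions remain open. How far have the bonds come at each transition state? How high is each barrier? And where do the two transition states part?

Take the geometries to begin with, and note the convention for what comes next: bond orders are Wiberg bond orders in the IAO basis and charges are IAO charges, at B3LYP-D3(BJ)/def2-SVP. The methyl hydrogen path has its saddle point with H8-O9 at 1.27 Å and H8-C8 at 1.36 Å and C3-N7 at 2.31 Å at the transition state of the methyl hydrogen path. Comparing progress, at the transition state of the methyl hydrogen path, C3-N7 is further along than H8-O9, and C3-N7 is further along than H8-C8 at the transition state of the methyl hydrogen path.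

Turn to the other branch. Its saddle point has H6-O9 at 1.27 Å and H6-C6 at 1.38 Å and C3-N7 at 2.30 Å at the transition state of the methylene hydrogen path. Here too the nitrogen bond gets a comparison: C3-N7 is further along than H6-O9 at the transition state of the methylene hydrogen path. Where do these saddle points stand along their paths? In the calculation, the transition state is late in both paths.

Now for the energies, and one convention covers them: unless something else is named, an energy here is an electronic energy at ωB97M-V/def2-TZVP on geometries from B3LYP-D3(BJ)/def2-SVP in the gas phase and a barrier is counted from the reactant at its lowest located minimum. Both paths start from one and the same reactant, which lets us set their barriers directly beside each other. Doing that, from the methylene hydrogen path to the methyl hydrogen path the barrier in electronic energy above the reactant at its lowest located minimum at ωB97M-V/def2-TZVP//B3LYP-D3(BJ)/def2-SVP in the gas phase goes down by 1.2 kcal/mol, from 47.0 kcal/mol to 45.8 kcal/mol. At ωB97M-V/def2-TZVP, the methyl hydrogen path is favoured over the methylene hydrogen path, of the paths computed. Keep in mind that the levels tried divide on this verdict, some naming one path and some the other.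

What do the two saddle points share? The two paths are about the same in the C3-N7 distance, the charge on C3, the charge on N7 and the charge on O9, all at the transition state.

Spend your attention on the carbon that gives up its hydrogen, where the two branches carry different atoms. The methyl hydrogen path shows H8-C8 measuring 1.36 Å at the transition state of the methyl hydrogen path, along with -0.44 e on C8 and 0.28 e on H8. The methylene hydrogen path shows H6-C6 measuring 1.38 Å at the transition state of the methylene hydrogen path, along with -0.32 e on C6 and 0.28 e on H6.

And the two sets of products? The reaction energy in electronic energy between the separate, relaxed molecules of the two sides at ωB97M-V/def2-TZVP//B3LYP-D3(BJ)/def2-SVP in the gas phase on the methylene hydrogen path, 22.5 kcal/mol, is lower than that on the methyl hydrogen path, 24.0 kcal/mol.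

One more comparison is worth setting next to the gap you have already seen, this one for the barriers on the method that supplied the geometries: the barrier in electronic energy above the reactant at its lowest located minimum at B3LYP-D3(BJ)/def2-SVP in the gas phase on the methylene hydrogen path, 43.7 kcal/mol, and that on the methyl hydrogen path, 44.1 kcal/mol, are about the same.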